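What sits on the reacting atoms? In `C=C(C)[C:8](=[O:7])O` the carbonyl carbon C8 carries a hydroxyl group, the double-bonded oxygen O7 and an alkenyl group that bears a methyl group. In `C[CH2:6][CH3:3]` C6 is the middle carbon, with a methyl group on it, and C3 is a neighbouring methyl carbon. Nothing but carbon and hydrogen sits on either of them.

Which bonds have to change? The products are `[CH2:3]=[CH:6]C` and `C=C(C)[CH:8](O)[OH:7]`. C3-H3 breaks and C6-H6 breaks on the alkane. H3-O7 forms and H6-C8 forms on the acid. C6-C3 rises to a double bond, and C8-O7 drops to a single bond. The six reacting atoms form a ring of six at the transition state.

What would one expect from the structures alone? The forecaster reasoned that the bonds from carbon to hydrogen in the alkane are strong and have nothing next to them to weaken them, so that giving up two of them should be costly. It reasoned that the carboxyl carbon should take up a hydrogen poorly, since the hydroxyl group and the neighbouring alkene would deactivate it. The forecaster judged that the diol product would give up the conjugation of carbonyl and alkene, and it expected a high barrier on these grounds. The forecaster thought that oxygen with its lone pair should be the better place for a hydrogen to go than the carboxyl carbon. It therefore expected H3-O7 to be further along at the saddle point than C6-H6, with H3-O7 rather short and C6-H6 stretched.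

The RGD1 data set reports no path followed from this saddle point at a DFT level; it assigned the saddle point to this reaction with a trained classifier. The saddle point and the energies are the set's: electronic energies at B3LYP-D3/TZVP in the gas phase, each side as the set optimised it, each molecule on its own. Ours, at B3LYP-D3(BJ)/def2-SVP on the set's geometries, are the bond orders (Wiberg, IAO basis) and the IAO charges.

How long are the four bonds to hydrogen at the saddle point? The optimised structure has lengths of 1.27 Å for H6-C8 and 1.22 Å for H3-O7 and 1.45 Å for C6-H6 and 1.38 Å for C3-H3 at the transition state. For the bond to oxygen, the forecast of 1.22 Å for H3-O7 came out exactly right, which counts as a hit. The forecast of 1.38 Å for C6-H6 came out 0.07 Å too short, which counts as a hit.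

How far has each bond come? On the hydrogen that goes to oxygen: at the transition state, C3-H3 and H3-O7 are about equally far along. In bond order, H3-O7 has made 53% of its change in bond order at the transition state, and C6-H6 has made 61% of its change in bond order. Between these two bonds, the blind forecast that H3-O7 would be further along than C6-H6 at the transition state has the numbers leaning against it: they put C6-H6 ahead, though not by enough on every measure for a firm call. Where the saddle point stands between the two sides: this is a central transition state.

How high is the climb? The calculation finds a 60.6 kcal/mol barrier above the separate reactants. As to that height, the blind forecast of 62.0 kcal/mol for the barrier came out 1.4 kcal/mol too high, which counts as a hit.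

How do the two sides compare? The step has a reaction energy that comes to 34.0 kcal/mol. For the way back there is a reverse barrier above the separate products that comes to 26.7 kcal/mol.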